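The reactant `CC1=NO[C:8]2=[C:2](N)[CH2:3][CH:4]12` holds a four-membered ring of C8, C2, C3 and C4, joined through C8 and C4 to a five-membered ring that contains a nitrogen and an oxygen atom. C2 bears an amino group. C3 is a methylene carbon. C4 is a saturated ring carbon with one hydrogen, and its neighbour in the five-membered ring carries a methyl group. C8 is bonded to the ring oxygen. The product is `Cc1no[c:8]([C:2](N)=[CH2:3])[cH:4]1`.

As drawn, four bonds take part. C4-C3 breaks, and with it the four-membered ring opens. C2-C3 rises to a double bond. C8-C2 drops to a single bond. C8-C4 rises to a double bond inside the five-membered ring. The amino-bearing carbon ends in a side chain with a terminal methylene group, attached at C8.

The forecaster reasoned that the opening would release a great deal of energy, since the small fused ring disappears and the heterocycle becomes a fully conjugated five-membered ring. From that it expected a transition state that would resemble the reactant. The forecaster argued that the lone pair of the amino group should stabilise the character developing at C2 and C3 while the bond lengthens. It reasoned that the heteroatoms of the five-membered ring should help the stretched geometry as well. The barrier was therefore expected to lie clearly below that of an ordinary opening of such a four-membered ring. With a single bond to cleave and the remaining electrons reorganising along with it, the forecaster expected a smooth path through one transition state.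

Two conventions are needed to follow the path. For the energies, unless something else is named, an energy here is an electronic energy at B3LYP-D3(BJ)/def2-SVP in the gas phase, and a barrier is counted from the minimum at the reactant end of the path. For the bonding, the charges are IAO charges and the bond orders are of Wiberg's kind, in the IAO basis.

The bond to watch throughout is the one between the methylene carbon and the saturated ring carbon. Near the start of the stretch, the calculation gives this: at 3% of the stretch of the path in which the bonds change the electronic energy at B3LYP-D3(BJ)/def2-SVP in the gas phase is 8.5 kcal/mol above the minimum at the reactant end of the path, with C4-C3 at 1.67 Å (bond order 0.91).

What to look at next is the same bond at the top of the profile. According to the calculation, at 40% of that stretch the energy is 17.7 kcal/mol, with C4-C3 at 2.00 Å (bond order 0.64). On where this lies among the bond changes: the blind forecast that the transition state would be early holds: judged by how far the bond changes have come, the transition state is early.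

The height of the climb is the next question. The calculation gives a 17.7 kcal/mol barrier in electronic energy above the minimum at the reactant end of the path at B3LYP-D3(BJ)/def2-SVP in the gas phase. With the second functional on the same geometries it gives a 20.0 kcal/mol barrier in electronic energy above the minimum at the reactant end of the path at ωB97M-V/def2-TZVP//B3LYP-D3(BJ)/def2-SVP in the gas phase. On the height: the blind forecast of 21.0 kcal/mol for the barrier in electronic energy above the minimum at the reactant end of the path at B3LYP-D3(BJ)/def2-SVP in the gas phase came out 3.3 kcal/mol too high.

There remains the question of how the four bond changes are spread over the path. On the course of the path: the blind forecast that the path would run in one stage holds: along the path the bonds change in one stage.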